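`C[C:4](=O)[O:7]/[CH:2]=[C:8](/CC#N)[C:3](C)=[O:5]>>C[C:4](=O)[O:5]/[C:3](C)=[C:8](/CC#N)[CH:2]=[O:7]`

`CCO/[C:8](=[CH:2]/[O:7][C:4](C)=O)[C:3](C)=[O:5]>>CCO/[C:8]([CH:2]=[O:7])=[C:3](\C)[O:5][C:4](C)=O`

The pair shown is made of two reactions of a single class: from left to right as drawn, a 1,5-shift of an acyl group between the two oxygens of an enol ester of a 1,3-dicarbonyl compound each time.

The single change between the two structures is the group on C8: a cyanomethyl group in the cyanomethyl member, an ethoxy group in the ethoxy member. On the left-hand side of each reaction stands an enol ester: C2 carries one hydrogen, is double-bonded to C8 and is bonded to O7, and O7 bears the acetyl group through C4. C8 also bears C3, the carbonyl carbon of a methyl ketone, whose oxygen is O5. On the right-hand side, the acetyl group stands on O5, and C2 and O7 make up an aldehyde.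

The O5-C4 bond forms and the O7-C4 bond is lost. C3-C8 rises to a double bond and C8-C2 drops to a single bond. C2-O7 rises to a double bond and O5-C3 drops to a single bond.

On both sides the varied group stands directly on C8, an atom whose bonds change, and C8 lies between C2 and C3. The cyanomethyl member joins it to C8 through the methylene carbon, the ethoxy member through the oxygen.

Right-hand side less left-hand side, taken between the reactant and the product, each at its lowest located minimum: that is either member's reaction energy; the structures of reactants and products were optimised once, at B3LYP-D3(BJ)/def2-SVP, and both levels use them; which member has the lower, that is the more negative, reaction energy is said only for differences above 1.0 kcal/mol; the four reaction energies are electronic energies, computed for the gas phase.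

At B3LYP-D3(BJ)/def2-SVP the reaction energy of the cyanomethyl member is 3.8 kcal/mol and that of the ethoxy member 1.8 kcal/mol, so that the ethoxy member lies 2.0 kcal/mol lower.

Taken at B3LYP-D3(BJ)/def2-TZVP, the reaction energy is 3.5 kcal/mol in the cyanomethyl member's case and 2.7 kcal/mol in the ethoxy member's; with a difference of 0.8 kcal/mol no lower member is named.

The difference, the ethoxy member's reaction energy less the cyanomethyl member's, is what a formal exchange would cost or give: the ethoxy member's reaction forwards together with the cyanomethyl member's backwards.

Putting B3LYP-D3(BJ)/def2-TZVP in place of B3LYP-D3(BJ)/def2-SVP shifts the cyanomethyl member's reaction energy by -0.3 kcal/mol and the ethoxy member's by +0.9 kcal/mol; that takes the difference from -2.0 kcal/mol to -0.8 kcal/mol: a change of 1.2 kcal/mol.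

From 233 reactions of this class 309 pairs were formed and counted: by size, reaction energies shift by 0.4 kcal/mol in the median and differences change by 0.2 kcal/mol; eight in ten differences change by no more than 1.0 kcal/mol; a lower member is named at B3LYP-D3(BJ)/def2-SVP in 83 pairs; at B3LYP-D3(BJ)/def2-TZVP that member stays lower in 58, gives way in none, and the call is too close in 25; that count includes this pair.

On a further pair from this class, the difference at B3LYP-D3(BJ)/def2-TZVP can be put equal to the one at B3LYP-D3(BJ)/def2-SVP, a rule that is off by 1.0 kcal/mol or less eight times out of ten; the lower member stays the lower in 58 of 83 pairs that can be ranked; for a single reaction energy the median shift is 0.4 kcal/mol, two times the difference's 0.2 kcal/mol or more; what is measured is the change of level, not the error of either level.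

In this pair the difference changes by 1.2 kcal/mol, outside the rule's 1.0 kcal/mol; the ethoxy member lies lower at B3LYP-D3(BJ)/def2-SVP, while at B3LYP-D3(BJ)/def2-TZVP no lower member can be named.

How often such an estimate holds was counted on some computed cases of the class; for further cases it may hold less often.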